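A: Start with what is drawn. The reactant is `[H]/[N:7]=[CH:4]/[C:10](C)(C)[CH:5]1[NH:2][CH:3]1[NH2:6]`. It holds a three-membered ring of C5, N2 and C3. C3 carries an amino group, N6 with H6. C5 is joined to C10, a carbon with two methyl groups, and C10 carries the imine C4 and N7.

B: And the products?

A: Two molecules, `[H]/N=C\C=N\[H]` and `CC(C)=CN`. With labels the whole step is `[H]/[N:7]=[CH:4]/[C:10](C)(C)[CH:5]1[NH:2][CH:3]1[NH2:6]>>[H]/[N:6]=[CH:3]/[CH:5]=[N:2]\[H].C[C:10](C)=[CH:4][NH2:7]`. The ring bond C3-N2 breaks, and C10-C5 breaks as well. H6-N6 breaks and N7-H6 forms.

B: Three bonds break and one forms, then. What shape do the reacting atoms take?

A: At the transition state they form a ring of eight atoms.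

B: What would one expect from the structures alone?

A: A forecaster reasoned that the ring bond is the weakest point of the molecule. It expected C3-N2 to stretch at the start of the path, and it expected the hydrogen shift from N6 to N7 to come afterwards. The forecaster argued that N7 would accept the hydrogen only once C10-C5 is loosened.

B: And the outline of the path?

A: The forecaster pictured two stages around one saddle, since the ring opening should run ahead of the hydrogen shift. The saddle itself should sit at a central geometry. The forecaster thought that ring opening would repay only part of the cost of three lost bonds, and it guessed a barrier on those grounds.

B: Then the conventions, so that we can walk the path.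

A: For the energies, barriers are counted from the minimum at the reactant end of the path; unless something else is named they are given in electronic energy, in the gas phase, at B3LYP-D3(BJ)/def2-SVP. For the bonds, bond orders are Wiberg bond orders in the IAO basis.

B: Take me to the top. Where do H6 and the two carbon bonds stand there?

A: In the calculation, at 49% of the stretch of the path in which the bonds change the electronic energy at B3LYP-D3(BJ)/def2-SVP in the gas phase is 41.4 kcal/mol above the minimum at the reactant end of the path, with N7-H6 at 1.19 Å (bond order 0.55), H6-N6 at 1.41 Å (0.35), C3-N2 at 2.22 Å (0.29), C10-C5 at 1.66 Å (0.79).

B: Is that the saddle point?

A: Yes, the transition state comes at 49% of the stretch of the path in which the bonds change. On its position, the blind forecast that the transition state would be central holds: judged by how far the bond changes have come, the transition state is central.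

B: How high is it?

A: The computed path has a barrier in electronic energy above the minimum at the reactant end of the path at B3LYP-D3(BJ)/def2-SVP in the gas phase that comes to 41.4 kcal/mol. A single-point energy on the same geometry yields a barrier in electronic energy above the minimum at the reactant end of the path at ωB97M-V/def2-TZVP//B3LYP-D3(BJ)/def2-SVP in the gas phase that comes to 50.6 kcal/mol.

B: And the number that was put forward blind?

A: The blind forecast of 34.0 kcal/mol for the barrier in electronic energy above the minimum at the reactant end of the path at B3LYP-D3(BJ)/def2-SVP in the gas phase was 7.4 kcal/mol too low.

B: Now the sequence. Begin with the two bonds to H6.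

A: Along the path H6-N6 and N7-H6 change together.

B: What of the bond between the two fragments?

A: Along the path C10-C5 lags behind C3-N2, and along the path H6-N6 changes before C10-C5. So the forecaster's guess that the hydrogen shift would wait for C10-C5 to loosen does not hold.

B: The ring bond against the hydrogen shift?

A: For that pair, the blind forecast that C3-N2 would change before H6-N6 along the path has the numbers leaning its way: at the saddle they put C3-N2 ahead, though not by enough on every measure for a firm call.

B: Does the profile divide into parts?

A: As to its outline, the forecast that the path would run in two stages does not hold: the path has a single stage.

B: Last, the product end. Look at the gap between C10 and C5 and at where H6 has settled.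

A: Close to the end of the stretch, at 99% of the stretch of the path in which the bonds change the electronic energy at B3LYP-D3(BJ)/def2-SVP in the gas phase is 14.5 kcal/mol above the minimum at the reactant end of the path, with N7-H6 at 1.02 Å (bond order 0.86), H6-N6 at 2.01 Å (0.05), C3-N2 at 2.43 Å (0.05), C10-C5 at 2.47 Å (0.09).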